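One starting structure, `C[C@H:7](c1cccc(F)c1)/[CH:5]=[CH:1]\[CH:2]=[CH2:4]`, and two ways out of it. The EZ-alkenes path ends at `C/C=C\C=C(/C)c1cccc(F)c1`, and the ZZ-alkenes path ends at `C/C=C\C=C(\C)c1cccc(F)c1`. I write the step out once, with labels: `C[C@H:7](c1cccc(F)c1)/[CH:5]=[CH:1]\[CH:2]=[CH2:4]>>C/[C:7](c1cccc(F)c1)=[CH:5]\[CH:1]=[CH:2]/[CH3:4]`.

I read the bonds off that. C7 carries four different groups: H7, a methyl group, the fluorophenyl ring and C5. The chain runs C7, C5, C1, C2, C4, and C4 is the methylene end. The double bond C5-C1 is drawn with C7 and C2 on one side. H7 leaves C7 and lands on C4, and C4 becomes a methyl group. H7-C4 forms. H7-C7 breaks. C7-C5 rises to a double bond, and C1-C2 rises to a double bond. C5-C1 drops to a single bond, and C2-C4 drops to a single bond. No bond of the ring is on my list.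

That list serves both paths. The fork is in the name alone, and I find the name at C7. The methyl group and the fluorophenyl ring trade sides across C7-C5 between the two products. C5 and C4 are drawn on one side of C1-C2 in both.

Three things are open. How far has each moving bond come at each transition state? How high is each barrier? Do the two transition states differ in anything I can name?

I fix my terms. By bond order is meant the Wiberg bond order in the IAO basis, by charge the IAO charge, at B3LYP-D3(BJ)/def2-SVP.

I take the EZ-alkenes path. Which has come further, H7-C7 or H7-C4? At the EZ-alkenes transition state, H7-C7 and H7-C4 are about equally far along.

Now the ZZ-alkenes path, with the same question. H7-C7 and H7-C4 are about equally far along at the ZZ-alkenes transition state.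

Where along the path do the two saddle points stand? The transition state is central in both paths.

I move on to the energies. What follows is electronic energy at ωB97M-V/def2-TZVP on geometries from B3LYP-D3(BJ)/def2-SVP in the gas phase wherever nothing else is named, with each barrier counted from the reactant at its lowest located minimum.

Each path has its barrier. The barrier in electronic energy above the reactant at its lowest located minimum at ωB97M-V/def2-TZVP//B3LYP-D3(BJ)/def2-SVP in the gas phase on the EZ-alkenes path, 36.9 kcal/mol, and that on the ZZ-alkenes path, 37.6 kcal/mol, are about the same.

Next I want the gap itself. The barrier in electronic energy above the reactant at its lowest located minimum at ωB97M-V/def2-TZVP//B3LYP-D3(BJ)/def2-SVP in the gas phase of the ZZ-alkenes path and that of the EZ-alkenes path lie 0.7 kcal/mol apart, which counts as about the same.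

Does that gap let me name one path? The EZ-alkenes path and the ZZ-alkenes path lie too close to name a winner.

I turn to the two products, with their different sides at C7. The reaction energy in electronic energy between the separate, relaxed molecules of the two sides at ωB97M-V/def2-TZVP//B3LYP-D3(BJ)/def2-SVP in the gas phase on the EZ-alkenes path, -5.0 kcal/mol, and that on the ZZ-alkenes path, -5.0 kcal/mol, are about the same.

Then I set the two transition states side by side, bond by bond and atom by atom. The two paths are about the same in the mean share of their change in bond order that the two forming and breaking bonds have made, the charge on H7, the charge on C7, the charge on C4 and the synchronicity, all at the transition state.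

I go back to the drawing. The two products still differ in the sides taken by the methyl group and the fluorophenyl ring.

One last check on the barriers. The barrier in electronic energy above the reactant at its lowest located minimum at B3LYP-D3(BJ)/def2-SVP in the gas phase on the EZ-alkenes path, 32.5 kcal/mol, and that on the ZZ-alkenes path, 33.3 kcal/mol, are about the same.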